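`C[C:7](C(O)N[CH3:4])=[O:8]`

A ring of four atoms, C4, H4, O8 and C7, carries the changing bonds at the saddle point of this step: `C[C:7](C(O)N[CH3:4])=[O:8]>>C[C:7]1([OH:8])C(O)N[CH2:4]1`. The steps of one class all share one pattern of changing bonds between the same elements; in this step a carbon-carbon bond forms, a hydrogen-oxygen bond forms, a carbon-hydrogen bond breaks and a carbon-oxygen double bond becomes a single bond; the members are steps that start from one molecule, taken from two public data sets and computed anew. The class takes in which changing bonds share an atom and leaves out all else in a structure; in size the members go up to 10 non-hydrogen atoms.

The reactant is an open-chain ketone. Its carbonyl carbon C7 bears a methyl group, the double-bonded oxygen O8 and a neighbouring carbon. That neighbouring carbon bears a hydroxyl group, one hydrogen and the nitrogen of a secondary amine. The nitrogen carries one hydrogen and the methyl group C4, and H4 is one of the three hydrogens on C4. The path from C4 to C7 in the drawing runs through the nitrogen and the carbon bearing the hydroxyl group. O8 is terminal, bonded to C7 alone. Two bonds form, C4-C7 and O8-H4. One bond breaks, C4-H4, and C7-O8 drops to a single bond. The product is an azetidine with two hydroxyl groups: the new C4-C7 bond closes its ring through the nitrogen and the carbon that already bore a hydroxyl group. C7 now bears the new hydroxyl group, made up of O8 and the former H4, beside its methyl group, and C4 is now a methylene group between the nitrogen and C7.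

In this class one molecule passes through the saddle point; its barriers here are measured from the minimum at the reactant end of the path, at B3LYP-D3(BJ)/def2-SVP, on that level's own geometries and harmonic frequencies, the gas ideal at 1 atm, 298.15 K. A free energy of activation holds more than the electronic barrier: the changes in zero-point energy and thermal enthalpy, and the entropy change times minus the temperature. This step has an electronic barrier of 85.9 kcal/mol; in free energy it stands at 83.7 kcal/mol: a correction of -2.2 kcal/mol. 96 steps counted for the class: a median correction of -2.3 kcal/mol, four in five between -3.3 kcal/mol and -1.1 kcal/mol; this step's correction lies inside that range. The rule to carry over: electronic barrier less 2.3 kcal/mol gives the barrier in free energy, within 1.2 kcal/mol for at least four in five counted steps. For this step the median correction gives 83.6 kcal/mol, the computed barrier 83.7 kcal/mol: a gap of 0.1 kcal/mol, inside the margin.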